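The bonds to be made and broken are named here by the atom labels of the reaction `COc1ccc(/[CH:1]=[N+:7](/C)[O-:2])cc1.C[C:5]#[CH:6]>>COc1ccc([C@@H:1]2[N:7](C)[O:2][C:5](C)=[CH:6]2)cc1`. As drawn, from left to right, this step is a 1,3-dipolar cycloaddition of a nitrone to an alkyne. Two bonds form, C1-C6 and O2-C5. The nitrone `COc1ccc(/[CH:1]=[N+:7](/C)[O-:2])cc1` carries three of the reacting atoms in a row: C1, N7 and O2. C1 bears one hydrogen and a benzene ring whose methoxy group stands para to C1, and a double bond joins C1 to N7. N7 bears a methyl group and a formal positive charge, and O2, bonded to N7 alone, bears a formal negative charge. The alkyne `C[C:5]#[CH:6]` is propyne, and it brings the other two reacting atoms, C5 and C6, joined by a triple bond. C5 is the internal alkyne carbon and bears the methyl group; C6 is the terminal carbon and bears one hydrogen. The two ends of the triple bond are distinct, and the drawn product shows which end meets which atom of the nitrone: the terminal carbon C6 bonds to C1, and the methyl-bearing carbon C5 bonds to O2. Among these atoms nothing breaks outright: C1-N7 drops to a single bond and C6-C5 drops to a double bond, while N7-O2 is drawn as a single bond on both sides. New in the product is a five-membered ring, closed by C1-C6 and O2-C5. The formal charges on N7 and O2 are gone, and C1 is a stereocentre, drawn in one configuration and bearing the aryl group, its hydrogen, N7 and C6. Gas phase, electronic energies, barriers from the separated molecules; the geometries come from B3LYP-D3(BJ)/def2-SVP. The barrier of this step: 12.4 kcal/mol at B3LYP-D3(BJ)/def2-SVP; 17.3 kcal/mol at B3LYP-D3(BJ)/def2-TZVP; the move, +4.9 kcal/mol. The class's own record, 194 steps computed alike: a median move of +4.6 kcal/mol, eight of ten from +3.8 kcal/mol to +5.4 kcal/mol: this step lies inside that span. Add the class's median to a barrier at B3LYP-D3(BJ)/def2-SVP: in eight of ten or more of these steps the sum lay within 0.8 kcal/mol of the barrier at B3LYP-D3(BJ)/def2-TZVP; on a next step of the class allow for as much. Tried on this step: 17.0 kcal/mol expected, 17.3 kcal/mol found at B3LYP-D3(BJ)/def2-TZVP: off by 0.3 kcal/mol, inside the allowance.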